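`C[CH:2]=[C:7]=O.C/[CH:5]=[N:4]\N`

The bonds at C2, C7, N4 and C5 are the ones to be made and broken in `C[CH:2]=[C:7]=O.C/[CH:5]=[N:4]\N>>C[C@@H:2]1[C:7](=O)[N:4](N)[C@@H:5]1C`. What changes in this step is this: a carbon-carbon bond forms, a carbon-nitrogen bond forms, a carbon-carbon double bond becomes a single bond and a carbon-nitrogen double bond becomes a single bond; the class of this step holds steps that start from two molecules, taken from a public data set and computed anew, that share one pattern of such changes with it. For the class it counts which bonds change and which of them share an atom, nothing else in the molecules; no member has more than 10 non-hydrogen atoms. One molecule is methylketene: C7 is double-bonded to C2 and to oxygen, and C2 carries a methyl group and a hydrogen. The other is the hydrazone of acetaldehyde: C5 carries a methyl group and a hydrogen and is double-bonded to N4, and N4 carries an amino group, drawn on the same side of that double bond as the methyl group on C5. Between the two molecules, C5-C2 forms, joining the two methyl-bearing carbons, and N4-C7 forms, joining the imine nitrogen to the central carbon of the ketene. Within them, C2-C7 drops to a single bond and C5-N4 drops to a single bond. At the saddle point the reacting atoms form a ring of four atoms. The product is a beta-lactam, and its four-membered ring is what is new. Its amide nitrogen N4 bears the amino group, C7 bears the carbonyl oxygen, and C2 and C5 are each drawn as a stereocentre with a methyl group and a hydrogen. On geometries from B3LYP-D3(BJ)/def2-SVP throughout: electronic energies in the gas phase, with barriers from the separated molecules. At M06-2X/def2-TZVP this step's barrier is 27.9 kcal/mol, at ωB97M-V/def2-TZVP 27.7 kcal/mol: a move by -0.2 kcal/mol. In its class, 85 steps computed alike, the same change comes to -1.0 kcal/mol in the median and to between -2.0 kcal/mol and -0.4 kcal/mol in eight of ten: this step lies over the upper end of that span. For a next step of this class computed alike, add the class's median to its barrier at M06-2X/def2-TZVP and allow 1.0 kcal/mol either way for the barrier at ωB97M-V/def2-TZVP: in the class itself that held for eight of ten or more of the steps. Left as it stands, this step's 27.9 kcal/mol at M06-2X/def2-TZVP lies 0.2 kcal/mol from its barrier at ωB97M-V/def2-TZVP; the sum with the median, 26.9 kcal/mol, is 0.8 kcal/mol off, within the allowance; for this one step adding the median widens the miss; the allowance is the greater distance from the median to an end of the span, so a step past the end nearer the median may still lie within it. This step belongs to the 85 steps counted.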